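Notes for later, on what "the barrier" means for this one.

The reactant `CC(C)=[C:5]1[O:3][C:1](=O)[C@H:8]1c1ccoc1` holds a four-membered ring. Going round it, the atoms are C1, O3, C5 and C8. C1 carries the ring's carbonyl oxygen, so it sits between O3 and C8 as the carbon of a cyclic ester. C5 carries an exocyclic double bond to a carbon with two methyl groups on it. C8 carries one hydrogen and a furan ring, and it is joined to both carbons C1 and C5.

The products are `CC(C)=[C:5]=[O:3]`, which takes C5 and O3 with the two methyl groups, and `O=[C:1]=[CH:8]c1ccoc1`, which takes C1 and C8 with the furan ring. Reading the two sides against each other: C8-C5 breaks, and C1-O3 breaks. C8-C1 rises to a double bond. O3-C5 rises to a double bond.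

As drawn, from left to right, this step is a [2+2] cycloreversion of a 4-alkylidene beta-lactone to two ketenes.

Open points for my notes: how high is the saddle point between these structures? From which minimum does the count start? And how far does the number move when the geometries stay put and only the method for the energy changes?

For the convention used below: unless something else is named, an energy here is an electronic energy at ωB97M-V/def2-TZVP on geometries from B3LYP-D3(BJ)/def2-SVP in the gas phase, and a barrier is counted from the reactant at its lowest located minimum. Counted that way, the step shows a 55.9 kcal/mol barrier in electronic energy above the reactant at its lowest located minimum at ωB97M-V/def2-TZVP//B3LYP-D3(BJ)/def2-SVP in the gas phase.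

Now the starting point. The minimum at the reactant end of the path is a start of its own. Counted from there, the step shows a 55.8 kcal/mol barrier in electronic energy above the minimum at the reactant end of the path at ωB97M-V/def2-TZVP//B3LYP-D3(BJ)/def2-SVP in the gas phase.

Next, the method, with the structures held as they are. With the saddle point and the minima on both sides kept as optimised at B3LYP-D3(BJ)/def2-SVP, the barrier in electronic energy above the reactant at its lowest located minimum in the gas phase comes to 52.0 kcal/mol at B3LYP-D3(BJ)/def2-SVP, 52.4 kcal/mol at B3LYP-D3(BJ)/6-31G(d), 56.4 kcal/mol at PBE0-D3(BJ)/def2-SVP and 55.9 kcal/mol at ωB97M-V/def2-TZVP.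

Each of the other two single-point methods can also be held against the method that produced the geometries. For the change of basis, set against B3LYP-D3(BJ)/def2-SVP, B3LYP-D3(BJ)/6-31G(d)//B3LYP-D3(BJ)/def2-SVP moves the barrier, counted from the reactant at its lowest located minimum, by 0.4 kcal/mol, which counts as about the same, both in electronic energy in the gas phase. For the change of functional, set against B3LYP-D3(BJ)/def2-SVP, PBE0-D3(BJ)/def2-SVP//B3LYP-D3(BJ)/def2-SVP raises the barrier, counted from the reactant at its lowest located minimum, by 4.4 kcal/mol, both in electronic energy in the gas phase.

Last, where the step leads, with both ketenes on the product side. The path ends with a reaction energy in electronic energy between the minima at the two ends of the path at B3LYP-D3(BJ)/def2-SVP in the gas phase that comes to 25.8 kcal/mol. The path also has a reaction energy in electronic energy between the minima at the two ends of the path at ωB97M-V/def2-TZVP//B3LYP-D3(BJ)/def2-SVP in the gas phase that comes to 29.0 kcal/mol.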